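`C[C:5]#[N+:6][C-:4](C)[C:2](C)=[O:3]>>C[c:5]1[n:6][c:4](C)[c:2](C)[o:3]1`

`C[C:5]#[N+:6][C-:4](C1CCCC1)[C:2](C)=[O:3]>>C[c:5]1[n:6][c:4](C2CCCC2)[c:2](C)[o:3]1`

The two reactions drawn here belong to one class: read from left to right, each is a ring closure of a C-acyl nitrile ylide to an oxazole.

In both reactions the same chain of five atoms reacts: O3, C2, C4, N6 and C5. A methyl group stands on C2 and another on C5. Each reactant is a nitrile ylide bearing an acyl group: C5 is triply bonded to N6, N6 is singly bonded to C4, and C4 is singly bonded to the carbonyl carbon C2, which is doubly bonded to O3. N6 carries a formal positive charge and C4 a formal negative charge. O3 and C5, the two ends of the chain, join, so the chain closes into a ring. C5-O3 is the one bond that forms, and no bond breaks. In the same step C2-O3 drops to a single bond, C4-C2 rises to a double bond, and the triple bond C5-N6 is drawn as a double bond in the product. The one group that differs stands on C4: a methyl group in the methyl member, a cyclopentyl group in the cyclopentyl member. C4 is an inner atom of the chain, bonded to N6 and C2; it holds neither end of the new bond, though its bond to C2 is one of those that change. The products are oxazoles, each a five-membered ring with one oxygen and one nitrogen atom: the methyl member gives a trimethyl oxazole, the cyclopentyl member an oxazole with two methyl groups and one cyclopentyl group.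

The level B3LYP-D3(BJ)/def2-SVP and the gas phase apply to every barrier here; no lower barrier is named where the two lie within 1.0 kcal/mol; for either member a barrier is the height above the reactant at its lowest located minimum; one set of geometries, from B3LYP-D3(BJ)/def2-SVP, serves both kinds of energy, and the harmonic frequencies come from there too; 298.15 K and 1 atm, ideal gas, are the conditions of the free energies. In electronic energy the barrier is 2.1 kcal/mol for the methyl member and 4.5 kcal/mol for the cyclopentyl member, a gap of 2.4 kcal/mol with the methyl member as the lower. The methyl member comes to a barrier of 2.7 kcal/mol in free energy, the cyclopentyl member to one of 3.1 kcal/mol; with 0.4 kcal/mol between the two, the barriers are too close to call. The change from electronic energy to free energy moves the methyl member's barrier by +0.6 kcal/mol and the cyclopentyl member's by -1.4 kcal/mol; the gap, the cyclopentyl member's barrier less the methyl member's, goes from +2.4 kcal/mol to +0.4 kcal/mol: a move of 2.0 kcal/mol. With 39 pairs of 40 reactions of this class counted, the same change of the kind of energy moves a barrier by 0.8 kcal/mol in the median and a pair's gap by 0.4 kcal/mol, sizes without sign; eight of ten gaps move by 0.9 kcal/mol or less; the order that is called in electronic energy, in 22 pairs, stands in free energy in 16, is turned round in none and is too close to call in 6; this pair is one of those counted. Where a further pair of the class comes in, the estimate of the gap in free energy is the gap in electronic energy, to within 0.9 kcal/mol in eight cases of ten; a barrier by itself moves by 0.8 kcal/mol in the median, at least twice as far as a gap (0.4 kcal/mol); how true the harmonic treatment is lies outside these numbers. With 2.0 kcal/mol, the move of this pair's gap lies beyond the allowance of 0.9 kcal/mol; the pair's order, called in electronic energy, comes too close to call in free energy.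

How often such an estimate holds was counted on some computed cases of the class; for further cases it may hold less often.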